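How high is the barrier of this step, and what exactly does that number count?

Let us begin with what is drawn: `CC(C)(C)OC[CH2:9][C:7](=O)[N:1]=[N+:8]=[N-:4]>>CC(C)(C)OC[CH2:9][N:1]=[C:7]=O.[N:8]#[N:4]`. On the left, C7 carries the carbonyl oxygen and stands between the methylene carbon C9 and N1. N1 opens the azide chain, which runs on through N8 to N4. Beyond C9 lie a second methylene group and then the oxygen of a tert-butyl ether. On the right, C9 sits on N1, and N8 and N4 have left as dinitrogen. So C9-C7 breaks, C9-N1 forms and N1-N8 breaks, all in the same step. C7-N1 rises to a double bond, and N8-N4 becomes the triple bond of dinitrogen.

As drawn, from left to right, this step is a Curtius rearrangement.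

Before any calculation, what might one say from these structures? The forecaster reasoned that a primary alkyl carbon should migrate with only modest ability. The forecaster judged the ether oxygen too remote to take part directly. It expected an unactivated primary migrant to sit toward the upper middle of the usual range of barriers. The forecaster expected a strongly exothermic step as well. It reasoned that dinitrogen forms with a very strong triple bond from a charge-separated azide. The forecaster thought the cumulated double bonds of the product quite stable. It assumed that the new carbon-nitrogen bond would make up for the lost carbon-carbon bond.

Now we need a convention for the count. The level is ωB97M-V/def2-TZVP//B3LYP-D3(BJ)/def2-SVP in the gas phase and the energies are given in electronic energy, unless something else is named; a barrier is counted from the reactant at its lowest located minimum. On that footing, the saddle point stands at a 27.6 kcal/mol barrier in electronic energy above the reactant at its lowest located minimum at ωB97M-V/def2-TZVP//B3LYP-D3(BJ)/def2-SVP in the gas phase. The blind forecast of 28.0 kcal/mol for the barrier in electronic energy above the reactant at its lowest located minimum at ωB97M-V/def2-TZVP//B3LYP-D3(BJ)/def2-SVP in the gas phase was 0.4 kcal/mol too high, which counts as a hit.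

Where else can the count start? The path offers a zero of its own, and from there the calculation has a 27.6 kcal/mol barrier in electronic energy above the minimum at the reactant end of the path at ωB97M-V/def2-TZVP//B3LYP-D3(BJ)/def2-SVP in the gas phase.

And what happens when the method changes? Keeping the structures of the saddle point and of the minima on both sides as B3LYP-D3(BJ)/def2-SVP gave them, the barrier in electronic energy above the reactant at its lowest located minimum in the gas phase is 36.1 kcal/mol at B3LYP-D3(BJ)/def2-SVP, 30.5 kcal/mol at B3LYP-D3(BJ)/def2-TZVP, 32.5 kcal/mol at M06-2X/6-31G(d), 41.5 kcal/mol at PBE0-D3(BJ)/def2-SVP and 27.6 kcal/mol at ωB97M-V/def2-TZVP. Let us take the shifts one at a time. Set against B3LYP-D3(BJ)/def2-SVP, B3LYP-D3(BJ)/def2-TZVP//B3LYP-D3(BJ)/def2-SVP lowers the barrier, counted from the reactant at its lowest located minimum, by 5.6 kcal/mol, both in electronic energy in the gas phase. Next, set against B3LYP-D3(BJ)/def2-SVP, M06-2X/6-31G(d)//B3LYP-D3(BJ)/def2-SVP lowers the barrier, counted from the reactant at its lowest located minimum, by 3.6 kcal/mol, both in electronic energy in the gas phase. Third, set against B3LYP-D3(BJ)/def2-SVP, PBE0-D3(BJ)/def2-SVP//B3LYP-D3(BJ)/def2-SVP raises the barrier, counted from the reactant at its lowest located minimum, by 5.4 kcal/mol, both in electronic energy in the gas phase.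

The continuum media come last. Going from the gas phase to a conductor-like polarizable continuum model of acetonitrile at B3LYP-D3(BJ)/def2-SVP, in electronic energy, lowers the barrier, counted from the reactant at its lowest located minimum, by 1.3 kcal/mol, and going from the gas phase to the SMD (solvation model based on density) continuum model of acetonitrile at B3LYP-D3(BJ)/def2-SVP, in electronic energy, moves the barrier, counted from the reactant at its lowest located minimum, by 0.8 kcal/mol, which counts as about the same. Going from the gas phase to a conductor-like polarizable continuum model of toluene at B3LYP-D3(BJ)/def2-SVP, in electronic energy, moves the barrier, counted from the reactant at its lowest located minimum, by 0.7 kcal/mol, which counts as about the same, and going from the gas phase to the SMD (solvation model based on density) continuum model of toluene at B3LYP-D3(BJ)/def2-SVP, in electronic energy, moves the barrier, counted from the reactant at its lowest located minimum, by 0.2 kcal/mol, which counts as about the same.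

Finally, where does the step lead? The path ends with a reaction energy in electronic energy between the minima at the two ends of the path at ωB97M-V/def2-TZVP//B3LYP-D3(BJ)/def2-SVP in the gas phase that comes to -56.0 kcal/mol. Its two minima also give a reaction energy in electronic energy between the minima at the two ends of the path at B3LYP-D3(BJ)/def2-SVP in the gas phase that comes to -48.7 kcal/mol. The separated molecules give a reaction energy in electronic energy between the separate, relaxed molecules of the two sides at ωB97M-V/def2-TZVP//B3LYP-D3(BJ)/def2-SVP in the gas phase that comes to -53.9 kcal/mol. The blind forecast of -45.0 kcal/mol for the reaction energy in electronic energy between the separate, relaxed molecules of the two sides at ωB97M-V/def2-TZVP//B3LYP-D3(BJ)/def2-SVP in the gas phase was 8.9 kcal/mol too high.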